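Which groups stand on the reacting atoms of this step, `C[N@+:3](c1ccco1)([CH2:2][C:6]#[CH:4])[O-:8]>>C[N:3](c1ccco1)[O:8][CH:4]=[C:6]=[CH2:2]`? The step drawn here, read from left to right, is a [2,3] shift of propargylamine N-oxides to O-allenyl hydroxylamines.

What does the reactant carry at these atoms? N3 has a positive formal charge and four different groups: O8, which bears a negative formal charge, a methyl group, a furan ring joined through the ring carbon next to the ring oxygen, and the methylene carbon C2. C2 is bonded to C6, and a triple bond joins C6 to the terminal carbon C4, which bears one hydrogen.

Which bonds change? C4-O8 forms, joining the oxygen to the terminal carbon. C2-N3 breaks. C6-C2 rises to a double bond. C4-C6 is a triple bond in the reactant and a double bond in the product.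

What stands at these atoms in the product? N3 is neutral and has three substituents. O8 is uncharged and bonded to N3 and C4. The three carbons form an allene: C6 bears no hydrogen, C4 bears one hydrogen and O8, and C2 is a methylene end.

Nothing was optimised in a solvent model: the gas-phase geometries are kept, and the energy in such a model is computed on them as they are; the barriers told here are electronic energies, all at B3LYP-D3(BJ)/def2-SVP; a barrier is counted from the reactant at its lowest located minimum. From the gas phase to a conductor-like polarizable continuum model of toluene this step's barrier goes from 10.8 kcal/mol to 12.4 kcal/mol; that makes a shift of +1.6 kcal/mol. Taking the 36 counted steps of the class together, the median shift of the barrier is +1.6 kcal/mol; eight of ten lie between +1.1 kcal/mol and +2.5 kcal/mol; this step is one of the counted; it lies within that span. With a further step of the class in view, to get the barrier in the conductor-like model of toluene, add 1.6 kcal/mol to the one in the gas phase, the margin being 0.9 kcal/mol, the span's greatest distance from the median; the margin tells how well the one medium's barrier can stand in for the other's, nothing on the continuum model's accuracy; the margin of this class is larger than half of its median shift (0.9 kcal/mol against 1.6 kcal/mol): in eight of ten counted steps the barrier shifts the same way, by +1.1 kcal/mol at one end and +2.5 kcal/mol at the other, so the class gives the direction and not the size. Put to this step, the rule gives 10.8 kcal/mol plus 1.6 kcal/mol, or 12.4 kcal/mol: to the tenth the barrier computed in the conductor-like model of toluene; without the 1.6 kcal/mol of the rule the gap is 1.6 kcal/mol. With the geometries unchanged, a better level, ωB97M-V/def2-TZVP, gives this step a gas-phase barrier of 21.1 kcal/mol.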